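`C[CH:6]=[CH2:1].N=[C:9]=[N:5][NH:4]N`

The bonds that change in this case lie in a ring of six atoms: C1, C6, C9, N5, N4 and H4. Two of these atoms, C1 and C6, come from the alkene `[CH2:1]=[CH:6]C`, where they are joined by the double bond and C6 carries the methyl group. The other four come from `N=C=NNN`, drawn with labels as `N=[C:9]=[N:5][NH:4]N`. In that partner C9 is the central carbon of the cumulated unit, doubly bonded to N5 on one side and to an unlabelled nitrogen on the other. N5 is singly bonded to N4, and N4 carries both H4 and an amino group.

Reading the reactants against the product `[H]/N=[C:9](/[N:5]=[N:4]/N)[CH:6](C)[CH3:1]` gives the list of changes. C6-C9 forms, and it links the two partners. C1-H4 forms, while N4-H4 breaks, so the hydrogen passes from nitrogen to the terminal carbon of the alkene. Around the ring the drawn multiple bonds shift by one place. C6-C1 drops to a single bond, C9-N5 drops to a single bond, and N5-N4 rises to a double bond. The second carbon-nitrogen double bond at C9 stays outside the ring and is drawn unchanged.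

The drawings leave several things open. Does the path pass through an intermediate? Where on it does the transition state lie, and how high? How do the giving up of H4 by N4 and its taking up by C1 stand to each other at that point?

Two conventions are needed for what comes next: the bond orders are of Wiberg's kind, in the IAO basis, and unless something else is named, an energy here is an electronic energy at B3LYP-D3(BJ)/def2-SVP in the gas phase, and a barrier is counted from the complex of the two partners. On the course of the path, the calculation finds that the path runs in one stage.

The place to look at now is the top of the energy profile, and there the position of H4 between N4 and C1 and the distance between the two carbons that are to be joined. According to the calculation, 42% into the stretch of the path in which the bonds change, the electronic energy at B3LYP-D3(BJ)/def2-SVP in the gas phase stands at 22.2 kcal/mol above the complex of the two partners; C1-H4 is 1.45 Å long (bond order 0.34), C6-C9 is 2.16 Å long (0.36), N4-H4 is 1.19 Å long (0.57). For the hydrogen transfer the calculation finds that N4-H4 and C1-H4 are about equally far along at the transition state. As for the position of this point, judged by how far the bond changes have come, the transition state is early.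

The height of the profile depends on the method applied to the same geometries. The calculation gives a barrier of 22.2 kcal/mol in electronic energy above the complex of the two partners at B3LYP-D3(BJ)/def2-SVP in the gas phase. The second treatment gives a barrier of 30.7 kcal/mol in electronic energy above the complex of the two partners at ωB97M-V/def2-TZVP//B3LYP-D3(BJ)/def2-SVP in the gas phase.

What remains to be examined lies on the product side of the path, where the questions are where H4 now stands and what length the carbon-carbon contact has. There the calculation finds that 75% into the stretch of the path in which the bonds change, the electronic energy at B3LYP-D3(BJ)/def2-SVP in the gas phase stands at -5.3 kcal/mol above the complex of the two partners; C1-H4 is 1.10 Å long (bond order 0.86), C6-C9 is 1.86 Å long (0.78), N4-H4 is 1.73 Å long (0.09).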